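Look at the reactant as drawn, `CC(C)(O)[N:7](C)[O:6][CH3:9]`, and find the three atoms that matter. N7 carries a methyl group, the oxygen O6, and a quaternary carbon that itself bears two methyl groups and a hydroxyl group. O6 sits between N7 and the methyl carbon C9. Now look at the product, `CC(C)(O)[N+:7](C)([O-:6])[CH3:9]`. What has changed? C9 has left O6 and is bonded to N7. The bond C9-O6 breaks and the bond C9-N7 forms, all in the same step. O6 stays attached to N7 throughout, so the methyl group moves from one atom to its direct neighbour. The drawing also shows you new formal charges: N7 now has four substituents and is written positive, and O6, left with one bond, is written negative.

The saddle point for this methyl shift, and the minima on both sides of it, were optimised at B3LYP-D3(BJ)/def2-SVP in the gas phase. The remaining levels were applied as single points on those structures. That leaves you with three questions. How high is the barrier for moving C9 across? How does the number change when the level is changed? And how does the product compare with the reactant in energy?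

You need a convention before you can read any energy: what follows is electronic energy at B3LYP-D3(BJ)/def2-SVP in the gas phase wherever nothing else is named, with each barrier counted from the minimum at the reactant end of the path.

Start with the barriers. For the methyl shift, keeping the structures of the saddle point and of the minima on both sides as B3LYP-D3(BJ)/def2-SVP gave them, the barrier in electronic energy above the minimum at the reactant end of the path in the gas phase is 74.6 kcal/mol at B3LYP-D3(BJ)/def2-SVP, 75.8 kcal/mol at B3LYP/def2-SVP, 75.8 kcal/mol at M06-2X/def2-TZVP and 73.5 kcal/mol at ωB97M-V/def2-TZVP.

Now the reaction energies, in the same order of levels. For the level of the geometry, the two minima are separated by a reaction energy in electronic energy between the minima at the two ends of the path at B3LYP-D3(BJ)/def2-SVP in the gas phase that comes to 15.2 kcal/mol. Leaving out the dispersion term gives a reaction energy in electronic energy between the minima at the two ends of the path at B3LYP/def2-SVP//B3LYP-D3(BJ)/def2-SVP in the gas phase that comes to 17.4 kcal/mol. Next you have a reaction energy in electronic energy between the minima at the two ends of the path at M06-2X/def2-TZVP//B3LYP-D3(BJ)/def2-SVP in the gas phase that comes to 11.7 kcal/mol. The remaining level gives a reaction energy in electronic energy between the minima at the two ends of the path at ωB97M-V/def2-TZVP//B3LYP-D3(BJ)/def2-SVP in the gas phase that comes to 12.1 kcal/mol.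

What does each change of level do to the barrier? For the dispersion term, at B3LYP-D3(BJ)/def2-SVP, in electronic energy, the D3(BJ) dispersion term lowers the barrier, counted from the minimum at the reactant end of the path, by 1.1 kcal/mol. Then, going from B3LYP-D3(BJ)/def2-SVP to M06-2X/def2-TZVP//B3LYP-D3(BJ)/def2-SVP, in electronic energy in the gas phase, raises the barrier, counted from the minimum at the reactant end of the path, by 1.2 kcal/mol. Finally, going from B3LYP-D3(BJ)/def2-SVP to ωB97M-V/def2-TZVP//B3LYP-D3(BJ)/def2-SVP, in electronic energy in the gas phase, lowers the barrier, counted from the minimum at the reactant end of the path, by 1.2 kcal/mol.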